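I start from the drawing: `CC(=O)c1ccc(-c2cc[c:1](-[c:9]3[n:5][o:7][c:6](=O)[o:3]3)o2)cc1>>CC(=O)c1ccc(-c2cc[c:1]([N:5]=[C:9]=[O:3])o2)cc1.O=[C:6]=[O:7]`.

C1-N5 has to form. C1-C9, N5-O7 and C6-O3 have to break. That is one new bond and three lost ones. As drawn, from left to right, this step is a loss of carbon dioxide from a dioxazolone to an isocyanate (the Lossen type).

I read the ring. It has five atoms: C9, N5, O7, C6 and O3. C1 is the furan carbon that carries it. The far end of the molecule, the acetyl-bearing benzene ring, has no labelled atom, so I leave it alone.

Now I follow the atoms. C1 gives up C9 and takes N5. N5 stays on C9, and O3 stays on C9 too, so the isocyanate sits on C1. C9-O3 rises to a double bond. C6 departs with O7 and its carbonyl oxygen as carbon dioxide. O7-C6 rises to a double bond.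

The geometries come from B3LYP-D3(BJ)/def2-SVP, for the saddle point and for the minima on both sides, in the gas phase. Every other level is a single point on those geometries. How high is the barrier at each level? What does each level give for the whole step? How large is each shift against the geometry's own level?

For the count, energies are given in electronic energy at B3LYP-D3(BJ)/def2-SVP in the gas phase and a barrier is counted from the reactant at its lowest located minimum, unless something else is named. I open with the geometry's own level, which has a barrier that comes to 39.9 kcal/mol above the reactant at its lowest located minimum, in electronic energy at B3LYP-D3(BJ)/def2-SVP in the gas phase. Its companion in the next basis set brings a barrier that comes to 36.0 kcal/mol above the reactant at its lowest located minimum, in electronic energy at B3LYP-D3(BJ)/def2-TZVP//B3LYP-D3(BJ)/def2-SVP in the gas phase. I take up the next functional, and the calculation has a barrier that comes to 46.9 kcal/mol above the reactant at its lowest located minimum, in electronic energy at PBE0-D3(BJ)/def2-SVP//B3LYP-D3(BJ)/def2-SVP in the gas phase. Its companion brings a barrier that comes to 44.4 kcal/mol above the reactant at its lowest located minimum, in electronic energy at PBE0-D3(BJ)/def2-TZVP//B3LYP-D3(BJ)/def2-SVP in the gas phase. The remaining functional comes in two basis sets. One has a barrier that comes to 45.6 kcal/mol above the reactant at its lowest located minimum, in electronic energy at M06-2X/6-311+G(d,p)//B3LYP-D3(BJ)/def2-SVP in the gas phase. The other has a barrier that comes to 48.2 kcal/mol above the reactant at its lowest located minimum, in electronic energy at M06-2X/def2-TZVP//B3LYP-D3(BJ)/def2-SVP in the gas phase.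

Now the whole step, in the same order. I begin with a reaction energy that comes to -43.3 kcal/mol between the separate, relaxed molecules of the two sides, in electronic energy at B3LYP-D3(BJ)/def2-SVP in the gas phase. Next stands a reaction energy that comes to -46.4 kcal/mol between the separate, relaxed molecules of the two sides, in electronic energy at B3LYP-D3(BJ)/def2-TZVP//B3LYP-D3(BJ)/def2-SVP in the gas phase. Then I write down a reaction energy that comes to -38.2 kcal/mol between the separate, relaxed molecules of the two sides, in electronic energy at PBE0-D3(BJ)/def2-SVP//B3LYP-D3(BJ)/def2-SVP in the gas phase. Beside it goes a reaction energy that comes to -38.6 kcal/mol between the separate, relaxed molecules of the two sides, in electronic energy at PBE0-D3(BJ)/def2-TZVP//B3LYP-D3(BJ)/def2-SVP in the gas phase. The remaining pair opens with a reaction energy that comes to -43.9 kcal/mol between the separate, relaxed molecules of the two sides, in electronic energy at M06-2X/6-311+G(d,p)//B3LYP-D3(BJ)/def2-SVP in the gas phase. It closes with a reaction energy that comes to -41.7 kcal/mol between the separate, relaxed molecules of the two sides, in electronic energy at M06-2X/def2-TZVP//B3LYP-D3(BJ)/def2-SVP in the gas phase.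

That leaves the shifts, and I keep the order.

Going from B3LYP-D3(BJ)/def2-SVP to B3LYP-D3(BJ)/def2-TZVP//B3LYP-D3(BJ)/def2-SVP, in electronic energy in the gas phase, lowers the barrier, counted from the reactant at its lowest located minimum, by 3.9 kcal/mol. Going from B3LYP-D3(BJ)/def2-SVP to PBE0-D3(BJ)/def2-SVP//B3LYP-D3(BJ)/def2-SVP, in electronic energy in the gas phase, raises the barrier, counted from the reactant at its lowest located minimum, by 7.0 kcal/mol. Going from B3LYP-D3(BJ)/def2-SVP to PBE0-D3(BJ)/def2-TZVP//B3LYP-D3(BJ)/def2-SVP, in electronic energy in the gas phase, raises the barrier, counted from the reactant at its lowest located minimum, by 4.5 kcal/mol. Going from B3LYP-D3(BJ)/def2-SVP to M06-2X/6-311+G(d,p)//B3LYP-D3(BJ)/def2-SVP, in electronic energy in the gas phase, raises the barrier, counted from the reactant at its lowest located minimum, by 5.7 kcal/mol. Going from B3LYP-D3(BJ)/def2-SVP to M06-2X/def2-TZVP//B3LYP-D3(BJ)/def2-SVP, in electronic energy in the gas phase, raises the barrier, counted from the reactant at its lowest located minimum, by 8.3 kcal/mol.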